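`COc1cccc([C:3](=[O:5])[CH:7]=[C:1]=[O:8])c1.CO[C:2]#[CH:4]`

Both reactions start from the same alkyne, `[CH:4]#[C:2]OC`, whose C2 bears a methoxy group and whose C4 bears a hydrogen. Its partner offers a chain of four reacting atoms: the carbonyl oxygen O5 on C3, then C7, then the ketene carbon C1, which holds O8. C3 also bears an aryl ring, and that ring is the one thing that varies. In the 3-methoxyphenyl member the partner is `COc1cccc([C:3](=[O:5])[CH:7]=[C:1]=[O:8])c1`; in the pentafluorophenyl member it is `[O:8]=[C:1]=[CH:7][C:3](=[O:5])c1c(F)c(F)c(F)c(F)c1F`. Two bonds form, O5-C2 and C1-C4, and the products are `COc1cccc(-[c:3]2[cH:7][c:1](=[O:8])[cH:4][c:2](OC)[o:5]2)c1` and `CO[c:2]1[cH:4][c:1](=[O:8])[cH:7][c:3](-c2c(F)c(F)c(F)c(F)c2F)[o:5]1`. C3 forms no new bond itself. It stands next to O5, one end of the new O5-C2 bond, and the varied ring is attached there.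

What should such a change do to the barrier? The forecaster reasoned that the methoxy group would raise the occupied orbital of the alkyne and make the four-atom chain the acceptor. It reasoned that anything making the chain a better acceptor should bring the barrier down. The forecaster judged the five fluorines strongly withdrawing, and it expected them to pull density out of the carbonyl and the ketene. The forecaster argued that the meta methoxy group could not conjugate into the carbonyl and would leave the chain much as a plain phenyl ring would. The forecaster expected the twist of the ring forced by the ortho fluorines to do the barrier no harm on balance. The forecaster concluded that the pentafluorophenyl member would have the lower barrier, and it guessed a figure for the gap as well.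

The level is ωB97M-V/def2-TZVP//B3LYP-D3(BJ)/def2-SVP in the gas phase and the energies are given in electronic energy, unless something else is named; a barrier is counted from the separated molecules. The blind forecast that the pentafluorophenyl member would have the lower barrier holds: the barrier in electronic energy above the separated molecules at ωB97M-V/def2-TZVP//B3LYP-D3(BJ)/def2-SVP in the gas phase for the pentafluorophenyl member, 7.7 kcal/mol, is lower than that for the 3-methoxyphenyl member, 10.3 kcal/mol. On the size of the gap, the blind forecast of 2.5 kcal/mol for the gap by which the pentafluorophenyl member would lie below the other, both barriers taken in electronic energy above the separated molecules at ωB97M-V/def2-TZVP//B3LYP-D3(BJ)/def2-SVP in the gas phase, came out 0.1 kcal/mol too small, which counts as a hit.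

How do the two barriers stand from one member to the other? The barrier in electronic energy above the separated molecules at ωB97M-V/def2-TZVP//B3LYP-D3(BJ)/def2-SVP in the gas phase of the 3-methoxyphenyl member lies 2.6 kcal/mol above that of the pentafluorophenyl member.

What do the two transition states look like? By bond order is meant the Wiberg bond order in the IAO basis, by charge the IAO charge, at B3LYP-D3(BJ)/def2-SVP. The aryl ring stands on C3, and C3 is bonded to O5. The next bond to ask about is O5-C2, starting from its oxygen end. The charge on O5 at the transition state of the 3-methoxyphenyl member, -0.51 e, is more negative than that at the transition state of the pentafluorophenyl member, -0.47 e.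

How do the two forming bonds stand against each other within each member? C1-C4 is further along than O5-C2 at the transition state of the 3-methoxyphenyl member, and C1-C4 is further along than O5-C2 at the transition state of the pentafluorophenyl member. The transition state is early in both members. The two members are about the same in the mean share of their change in bond order that the two forming bonds have made, the charge on C1, the charge on C2, the charge on C4 and the synchronicity, all at the transition state.

Where does the step end? The ring is closed in both products, and the calculation compares the two sides of each reaction. The reaction energy in electronic energy between the separate, relaxed molecules of the two sides at ωB97M-V/def2-TZVP//B3LYP-D3(BJ)/def2-SVP in the gas phase for the 3-methoxyphenyl member, -68.4 kcal/mol, is higher than that for the pentafluorophenyl member, -71.3 kcal/mol.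

How do the barriers look when they are taken from the calculation that supplied the geometries? The barrier in electronic energy above the separated molecules at B3LYP-D3(BJ)/def2-SVP in the gas phase for the pentafluorophenyl member, 1.2 kcal/mol, is lower than that for the 3-methoxyphenyl member, 3.4 kcal/mol.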